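One bond has to be made and one broken in `C[N:8](C)[C:5][CH3:1]>>C[N:8](C)[CH:5]=[CH2:1]`: H1-C5 forms and H1-C1 breaks. Start where any synthetic chemist starts with a new drawing, by counting what each atom carries. On the left, C5 has two neighbours, C1 and N8, and bears no hydrogen. That is a carbene carbon. C1 is a plain methyl carbon with three hydrogens, and H1 is one of them. N8 bears two methyl groups besides its bond to C5. On the right stands an enamine. C5 now bears the former H1 as well as C1 and N8, C1 is a methylene end with two hydrogens, and the dimethylamino group is still on C5.

Nothing enters and nothing leaves: both sides are the same four carbons, one nitrogen and nine hydrogens, with no formal charge on either side. So this is an isomerisation of one molecule, with no second partner to bring in. The job in hand is moving one hydrogen to the neighbouring carbon. H1 starts on C1 and ends on C5, two atoms joined to each other in both drawings. With H1 taken off C1 and placed on C5, C1-C5 rises to a double bond. The drawings show C5-N8 as a single bond on both sides, and the two methyl groups on N8 are untouched in them.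

What a chemist wants to know about this hop is its price: how high is the saddle point between the carbene and the enamine?

No structure was relaxed in a solvent: each number there rests on single points at the gas-phase geometries and is set against the gas phase; energies are electronic, at B3LYP-D3(BJ)/def2-SVP, the barrier counted from the minimum at the reactant end of the path; 0.5 kcal/mol or less counts as about the same. The calculation gives this hydrogen shift a barrier of 29.5 kcal/mol in the gas phase. The carbon that takes up H1 is C5, the one bonded to N8. In acetonitrile the conductor-like model raises the barrier by 2.0 kcal/mol and SMD raises it by 2.4 kcal/mol. In toluene the conductor-like model raises the barrier by 1.1 kcal/mol and SMD raises it by 1.0 kcal/mol. In the conductor-like model the barrier comes out 0.9 kcal/mol higher in acetonitrile than in toluene. N8 carries its two methyl groups on both sides of the reaction. By charge is meant the IAO charge. The named atoms are C1, the methyl carbon that becomes the methylene end; C5, the carbene carbon that comes to bear H1; H1, the hydrogen that shifts; and N8, the nitrogen of the dimethylamino group; at them H1-C5 forms, H1-C1 breaks, C1-C5 rises to a double bond, and C5-N8 is drawn as a single bond on both sides. At the transition state the named atoms bear 0.11 e more charge, signs aside, than at the reactant end of the path. In every 100 steps computed alike whose named atoms bear over 0.10 e more charge, signs aside, at the transition state, acetonitrile in the conductor-like model lowers the barrier in 62, raises it in 17 and leaves it about the same in 21: this step belongs to the 17 with the higher barrier; in SMD acetonitrile raises this step's barrier.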